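Which groups sit on the reacting atoms of `COC[C:9](=[O:3])[C@:6](C)([CH3:7])[O-:4]>>COC[C@@:9]([O-:3])([C:6](C)=[O:4])[CH3:7]`? On the left, C6 carries the negatively charged oxygen O4, the methyl group C7 and a second methyl group. Its neighbour C9 carries the carbonyl oxygen O3 and a methoxymethyl group. On the right the roles are exchanged: C9 bears O3 as the charged oxygen, the methyl group C7 and the methoxymethyl group, while C6 bears O4 as a carbonyl oxygen and one methyl group. Each side carries one negative charge.

The step drawn here, read from left to right, is an alpha-ketol rearrangement of an alkoxide, a carbon group passing from the carbinol carbon to the carbonyl carbon.

Which bonds must change? C7-C9 forms and C6-C7 breaks. O4-C6 rises to a double bond, and C9-O3 drops to a single bond.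

What could be said from the structures alone? The forecaster pictured the alkoxide on O4 pushing electrons into the bond to the methyl group. It reasoned that a methyl group would be a poor migrant, with no lone pair or pi system to support the bridge between C6 and C9. The forecaster judged that the surrounding medium would damp the push of the alkoxide and raise the barrier. For the overall energy the forecaster expected the two sides to lie close together, since each should hold one ketone and one tertiary alkoxide. It thought that the ether oxygen near O3 would carry the charge a little better than the plain methyl groups at C6. It reasoned that the new methyl ketone would cost a little, and it expected a small net release of energy.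

Before any number can be trusted, its terms must be fixed. What follows is electronic energy at ωB97M-V/def2-TZVP on geometries from B3LYP-D3(BJ)/ma-def2-SVP (with p functions on hydrogen) in a conductor-like polarizable continuum model of water wherever nothing else is named, with each barrier counted from the reactant at its lowest located minimum; the geometries were optimised in that medium too.

How high is the saddle point, then? The climb comes out as a barrier of 24.4 kcal/mol in electronic energy above the reactant at its lowest located minimum at ωB97M-V/def2-TZVP//B3LYP-D3(BJ)/ma-def2-SVP (with p functions on hydrogen) in a conductor-like polarizable continuum model of water. The blind forecast of 22.0 kcal/mol for the barrier in electronic energy above the reactant at its lowest located minimum at ωB97M-V/def2-TZVP//B3LYP-D3(BJ)/ma-def2-SVP (with p functions on hydrogen) in a conductor-like polarizable continuum model of water came out 2.4 kcal/mol too low.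

Is that figure the whole answer, though? It counts bare electronic energy, and a sceptic asks next what vibration does. With zero-point energy included, the step has a barrier of 22.6 kcal/mol in electronic energy with zero-point energy above the reactant at its lowest located minimum at ωB97M-V/def2-TZVP//B3LYP-D3(BJ)/ma-def2-SVP (with p functions on hydrogen) in a conductor-like polarizable continuum model of water. Going on to enthalpy, the step shows a barrier of 22.7 kcal/mol in enthalpy above the reactant at its lowest located minimum at ωB97M-V/def2-TZVP//B3LYP-D3(BJ)/ma-def2-SVP (with p functions on hydrogen) in a conductor-like polarizable continuum model of water.

The free energy of activation is the gap in free energy between the saddle point and the reactant minimum, the quantity that enters transition-state theory for a rate. The harmonic treatment gives a barrier of 23.0 kcal/mol in free energy (harmonic, 1 atm) above the reactant at its lowest located minimum at ωB97M-V/def2-TZVP//B3LYP-D3(BJ)/ma-def2-SVP (with p functions on hydrogen) in a conductor-like polarizable continuum model of water. How much hangs on the low modes? Treated after Grimme, they give a barrier of 22.5 kcal/mol in free energy (low modes after Grimme, 1 atm) above the reactant at its lowest located minimum at ωB97M-V/def2-TZVP//B3LYP-D3(BJ)/ma-def2-SVP (with p functions on hydrogen) in a conductor-like polarizable continuum model of water. And what of the standard state? Changing it brings a barrier of 23.0 kcal/mol in free energy (harmonic, 1 M) above the reactant at its lowest located minimum at ωB97M-V/def2-TZVP//B3LYP-D3(BJ)/ma-def2-SVP (with p functions on hydrogen) in a conductor-like polarizable continuum model of water, and beside it a barrier of 22.5 kcal/mol in free energy (low modes after Grimme, 1 M) above the reactant at its lowest located minimum at ωB97M-V/def2-TZVP//B3LYP-D3(BJ)/ma-def2-SVP (with p functions on hydrogen) in a conductor-like polarizable continuum model of water.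

A further doubt concerns the method itself: how much depends on the functional and the basis set once the geometries are fixed? Keeping the structures of the saddle point and of the minima on both sides as B3LYP-D3(BJ)/ma-def2-SVP (with p functions on hydrogen) gave them, the barrier in electronic energy above the reactant at its lowest located minimum in a conductor-like polarizable continuum model of water is 22.1 kcal/mol at B3LYP-D3(BJ)/ma-def2-SVP (with p functions on hydrogen), 24.0 kcal/mol at M06-2X/def2-TZVP, 24.2 kcal/mol at ωB97X-D/def2-TZVP and 24.4 kcal/mol at ωB97M-V/def2-TZVP.

Where, finally, does the step lead? The path ends with a reaction energy in electronic energy between the minima at the two ends of the path at ωB97M-V/def2-TZVP//B3LYP-D3(BJ)/ma-def2-SVP (with p functions on hydrogen) in a conductor-like polarizable continuum model of water that comes to -0.8 kcal/mol. The same two minima show a reaction energy in electronic energy between the minima at the two ends of the path at B3LYP-D3(BJ)/ma-def2-SVP (with p functions on hydrogen) in a conductor-like polarizable continuum model of water that comes to -0.6 kcal/mol. The step also has a reaction energy in electronic energy between the separate, relaxed molecules of the two sides at ωB97M-V/def2-TZVP//B3LYP-D3(BJ)/ma-def2-SVP (with p functions on hydrogen) in a conductor-like polarizable continuum model of water that comes to -0.5 kcal/mol. The blind forecast of -3.0 kcal/mol for the reaction energy in electronic energy between the separate, relaxed molecules of the two sides at ωB97M-V/def2-TZVP//B3LYP-D3(BJ)/ma-def2-SVP (with p functions on hydrogen) in a conductor-like polarizable continuum model of water came out 2.5 kcal/mol too low.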